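We start at the reactant end of the path, with the ring still closed, and put the whole step on the board: `C[Si](C)(C)C[C@@H:6]1[CH2:7][CH:5]=[N:3]1>>C[Si](C)(C)C/[CH:6]=[N:3]\[CH:5]=[CH2:7]`. The step drawn here, read from left to right, is a four-electron ring opening of a 1-azetine.

Let us read the left-hand side atom by atom. The reactant is a four-membered ring holding one nitrogen and three carbons. N3 carries a double bond to C5. C5 is joined to the methylene carbon C7, C7 is joined to C6, and C6 closes the ring back to N3. C6 is also a stereocentre, and it bears a hydrogen and a side chain: one methylene group leading to a silicon with three methyl groups. On the right-hand side the ring is gone. The heavy-atom chain now runs C7, C5, N3, C6, with the silicon-bearing methylene group still on C6.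

Setting the two sides next to each other, we can mark the changes. C7-C6 breaks. C7-C5 rises to a double bond, N3-C6 rises to a double bond, and C5-N3 drops to a single bond. One bond breaks and none forms; the other three change their order.

What stays open can go on the board as questions. Does the path run through a single stage or through several? How high is its transition state, and where does it lie in the stretch in which the bonds change? What does the breaking bond look like on the way?

We need our terms before we walk the path. Unless something else is named, an energy here is an electronic energy at B3LYP-D3(BJ)/def2-SVP in the gas phase, and a barrier is counted from the minimum at the reactant end of the path. Likewise, by bond order is meant the Wiberg bond order in the IAO basis, by charge the IAO charge.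

Our eye goes to C7-C6, the one bond on the board that breaks. At 4% of the stretch of the path in which the bonds change the electronic energy at B3LYP-D3(BJ)/def2-SVP in the gas phase is 15.4 kcal/mol above the minimum at the reactant end of the path, with C7-C6 at 1.81 Å (bond order 0.91).

Next we look for the top of the path. The path runs in one stage. The transition state comes at 43% of the stretch of the path in which the bonds change, and judged by how far the bond changes have come, the transition state is central.

What does it cost to reach that saddle point? The climb comes out as a barrier of 37.4 kcal/mol in electronic energy above the minimum at the reactant end of the path at B3LYP-D3(BJ)/def2-SVP in the gas phase. Beside it stands a barrier of 40.9 kcal/mol in electronic energy above the minimum at the reactant end of the path at ωB97M-V/def2-TZVP//B3LYP-D3(BJ)/def2-SVP in the gas phase.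

Where in the stretch does the breaking bond reach its midpoint? C7-C6 is half changed at 45% of the stretch of the path in which the bonds change.

We walk on toward the product side and take C7-C6 once more. At 74% of the stretch of the path in which the bonds change the electronic energy at B3LYP-D3(BJ)/def2-SVP in the gas phase is 24.3 kcal/mol above the minimum at the reactant end of the path, with C7-C6 at 2.43 Å (bond order 0.17). The point at 74% of that stretch is not the path's end: its energy stands 32.6 kcal/mol above the minimum at the product end of the path. The calculation gives a reaction energy in electronic energy between the minima at the two ends of the path at B3LYP-D3(BJ)/def2-SVP in the gas phase that comes to -8.3 kcal/mol.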